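`C[C@H]1[C@@H](S(C)(=O)=O)[C@@H:6]2[C:8](=O)[O:3][C@H:4]1[CH:1]=[CH:7]2`

Do C6-C8 and C4-O3 both have to break in this step, and does any bond have to be made?

Let us take it from the drawing: `C[C@H]1[C@@H](S(C)(=O)=O)[C@@H:6]2[C:8](=O)[O:3][C@H:4]1[CH:1]=[CH:7]2>>O=[C:8]=[O:3].C[C@H]1[C@@H](S(C)(=O)=O)[CH:6]=[CH:7][CH:1]=[CH:4]1`.

The step drawn here, read from left to right, is a retro-Diels-Alder loss of carbon dioxide from the bicyclic adduct of a 2-pyrone and an alkene.

Yes, both of those bonds break. The drawing has no new bond between atoms that were apart in the reactant. On the left stands one molecule, a bicyclic ester. Its bridgeheads C4 and C6 are joined by three two-atom bridges: C1 and C7 with their double bond, O3 and the carbonyl carbon C8, and a pair of ring carbons, one bearing a methyl group and the other a methylsulfonyl group. C4 carries one hydrogen and is bonded to O3 and to the methyl-bearing carbon. C6 carries one hydrogen and is bonded to C8 and to the sulfonyl-bearing carbon. On the right stand two molecules. One is carbon dioxide, built from C8, O3 and the carbonyl oxygen, and here O3-C8 rises to a double bond. The other is a six-membered ring, a cyclohexadiene. In that ring C6-C7 rises to a double bond, C1-C4 rises to a double bond, and C7-C1 drops to a single bond.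

Each reaction energy is taken between the separate, relaxed molecules of the two sides; electronic energies in the gas phase are used throughout; one set of geometries, optimised at B3LYP-D3(BJ)/def2-SVP, serves both levels.

This step's reaction energy is -4.3 kcal/mol at B3LYP-D3(BJ)/def2-SVP and -10.6 kcal/mol at B3LYP-D3(BJ)/def2-TZVP: the reaction energy shifts by -6.3 kcal/mol.

In this class, with 384 steps counted, the median shift is -6.7 kcal/mol, with eight of ten between -7.5 kcal/mol and -6.2 kcal/mol; this step, one of those counted, lies inside that span.

For a further step in this class, the estimate of the reaction energy at B3LYP-D3(BJ)/def2-TZVP is the value at B3LYP-D3(BJ)/def2-SVP less 6.7 kcal/mol, usually to within 0.8 kcal/mol (how far that span reaches from its median); that margin is on the change of level alone.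

Worked on this step, -4.3 kcal/mol less 6.7 kcal/mol makes -11.0 kcal/mol; the value computed at B3LYP-D3(BJ)/def2-TZVP is -10.6 kcal/mol; the two values lie 0.4 kcal/mol apart, inside the margin.

How often such an estimate holds was counted on some computed cases of the class; for further cases it may hold less often.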